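Which bonds have to be made and broken in `C[C@@:6]12[C@@H](O[C@@H:3]1[CH3:9])[CH2:1]2>>C[C:6]1=[CH:1][C@@H]1O[CH:3]=[CH2:9].[H][H]`, and what does the calculation say about the barrier of this step?

Three bonds have to be broken, C9-H9, C1-H1 and C3-C6, and one has to be made, H9-H1. The bonds that change in this step: a hydrogen-hydrogen bond forms, a carbon-carbon bond breaks, two carbon-hydrogen bonds break and two carbon-carbon single bonds become double bonds; the members of its class, steps that start from one molecule, drawn from two public data sets and recomputed here, share this pattern. For the class it counts which bonds change and which of them share an atom, nothing else in the molecule; no member has more than 8 non-hydrogen atoms.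

Take the reactant, `[CH3:9][C@H:3]1O[C@H]2[CH2:1][C@:6]21C`, as drawn. It is a bicyclic ether: a three-membered ring of carbons and a four-membered ring holding the oxygen share the bond between C6 and an unlabelled ring carbon, and that unlabelled carbon also bears the oxygen. C6 belongs to both rings and carries a methyl group. C1 is the methylene corner of the three-membered ring, bonded to C6 and to the unlabelled carbon, and H1 is one of its two hydrogens. C3 stands in the four-membered ring between the oxygen and C6, with one hydrogen of its own. The methyl group on C3 is C9, and H9 is one of its three hydrogens. Loss of C3-C6 opens the four-membered ring. The products are molecular hydrogen, `[H][H]`, and the cyclopropene `[CH2:9]=[CH:3]O[C@H]1[CH:1]=[C:6]1C`. In the cyclopropene, C1-C6 rises to a double bond, with one hydrogen on C1, and C9-C3 rises to a double bond in a vinyl group on the oxygen, with two hydrogens on C9 and one on C3.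

The two barriers are taken from the minimum at the reactant end of the path; one level serves throughout, B3LYP-D3(BJ)/def2-SVP, for geometries and harmonic frequencies too; free energies are for an ideal gas at 1 atm, 298.15 K; in this class one molecule passes through the saddle point. A Gibbs free energy of activation adds to the electronic barrier the changes in zero-point energy, thermal enthalpy and, times minus the temperature, entropy. In electronic energy the barrier is 91.3 kcal/mol, in free energy 84.2 kcal/mol: this step's correction comes to -7.1 kcal/mol. The entropy term alone comes to -0.3 kcal/mol: a single molecule keeps its translation and nearly all its rotation on the way to the saddle point. In the 32 steps counted for this class the median correction is -7.0 kcal/mol, four in five from -8.3 kcal/mol to -5.2 kcal/mol; this step's correction lies inside that range. With only the electronic barrier of a further step in hand: take off 7.0 kcal/mol, keep 1.8 kcal/mol as margin; at least four of five counted steps lay inside. Here: 84.3 kcal/mol with the median correction, 84.2 kcal/mol by the calculation: 0.1 kcal/mol apart, inside the margin. For steps of this kind the more reliable ωB97M-V/def2-TZVP puts the electronic barrier about 8 kcal/mol higher than B3LYP-D3(BJ)/def2-SVP does, which would make it about 99 kcal/mol for this step.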